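We begin at the whiteboard with the frontier orbitals of the two molecules on the left of this drawing: `C[C:3]#[N+:4][S-:8].N#CC/[N:5]=[CH:1]/c1ccccc1>>C[C:3]1=[N:4][S:8][N:5](CC#N)[C@@H:1]1c1ccccc1`. Partner A is `C[C:3]#[N+:4][S-:8]`, which bears C3, N4 and S8, and partner B is `N#CC/[N:5]=[CH:1]/c1ccccc1`, which bears C1 and N5. The level is ωB97M-V/def2-TZVP//B3LYP-D3(BJ)/def2-SVP in the gas phase and the energies are given in free energy (harmonic, 1 M), unless something else is named; a barrier is counted from the separated molecules. Partner A, then, comes to the board with the HOMO of partner A at -5.7 eV at B3LYP-D3(BJ)/def2-SVP and the LUMO of partner A at -0.2 eV at B3LYP-D3(BJ)/def2-SVP. Partner B comes with the HOMO of partner B at -7.0 eV at B3LYP-D3(BJ)/def2-SVP and the LUMO of partner B at -1.7 eV at B3LYP-D3(BJ)/def2-SVP. Which HOMO and which LUMO face each other across the narrower gap? The gap from the HOMO of partner B to the LUMO of partner A at B3LYP-D3(BJ)/def2-SVP, 6.8 eV, is larger than the gap from the HOMO of partner A to the LUMO of partner B at B3LYP-D3(BJ)/def2-SVP, 4.0 eV.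

Now let us name what the drawing shows. The step drawn here, read from left to right, is a 1,3-dipolar cycloaddition of a nitrile sulfide to an imine. This way round is computed here as a rival to the other one; whether partners of these two kinds take it in an experiment is not said here.

We go through the atoms in turn. C3 bears a methyl group and is joined to N4, and N4 is joined to S8 at the end of the chain. C1 bears a phenyl group and a hydrogen, and N5 bears a methylene group carrying a cyano group. Two bonds form, C3-C1 and S8-N5. C1-N5 drops to a single bond, and C3-N4 goes from the triple bond drawn on the left to the double bond drawn on the right. The product is a five-membered ring. How long are the two new bonds at the saddle point, how much bond order have they gathered, and where between the two ends of the path does this structure stand?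

The bond orders are of Wiberg's kind, in the IAO basis and the charges are IAO charges, at B3LYP-D3(BJ)/def2-SVP. The optimised saddle point has C3-C1 at 2.04 Å and S8-N5 at 2.47 Å at the transition state. In the ring itself we find C3-C1 measuring 1.55 Å at the product end of the path and S8-N5 measuring 1.77 Å. What do the bond orders say about the saddle point? The bond order of C3-C1 at the transition state, 0.41, is larger than that of S8-N5, 0.34. Read as progress, C3-C1 has covered 44% of the way to its product bond order at the transition state, and S8-N5 has covered 37% of the way to its product bond order. And the two old multiple bonds? They carry a bond order of 2.07 for C3-N4 and a bond order of 1.46 for C1-N5. Where does that place the structure? The transition state is central, and the path has a single stage.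

Now the electrons. Which partner gives up charge on the way to the saddle point? Partner A has given up 0.15 e of charge at the transition state, and partner B has taken up 0.15 e of charge at the transition state. The atom we watch on partner A is the terminal one of its chain. S8 carries a charge of -0.14 e on S8 at the reactant end of the path and then a charge of 0.14 e on S8 at the transition state.

What does it cost to bend each partner into this shape, and what comes back once they interact? In the calculation, the electronic distortion energy of partner B at B3LYP-D3(BJ)/def2-SVP in the gas phase, 11.1 kcal/mol, is smaller than that of partner A, 24.0 kcal/mol. The 24.0 kcal/mol of electronic energy to distort partner A, the 11.1 kcal/mol of electronic energy to distort partner B and the electronic interaction energy of -26.5 kcal/mol between them add up to the barrier of 8.6 kcal/mol in electronic energy above the separated molecules at B3LYP-D3(BJ)/def2-SVP in the gas phase.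

How high is the climb in free energy? The calculation gives a 25.1 kcal/mol barrier in free energy (harmonic, 1 M) above the separated molecules at ωB97M-V/def2-TZVP//B3LYP-D3(BJ)/def2-SVP in the gas phase. And where does the step end? The last entry on our board is a -17.6 kcal/mol reaction energy in free energy (harmonic, 1 M) between the separate, relaxed molecules of the two sides at ωB97M-V/def2-TZVP//B3LYP-D3(BJ)/def2-SVP in the gas phase.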